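`CC[C:2](=[O:4])/[C:7](OC)=[C:6](/C)[O:9][SiH3:8]>>CC/[C:2]([O:4][SiH3:8])=[C:7](\OC)[C:6](C)=[O:9]`

`CC[C:2](=[O:4])/[C:7](c1cccnc1)=[C:6](/C)[O:9][SiH3:8]>>CC/[C:2]([O:4][SiH3:8])=[C:7](\c1cccnc1)[C:6](C)=[O:9]`

Each of the two reactions drawn here, read from left to right, is a 1,5-shift of a silyl group between the two oxygens of a silyl enol ether of a 1,3-dicarbonyl compound.

Both reactants share one frame: an ethyl ketone carbon C2, with its carbonyl oxygen O4, is joined to C7, C7 is double-bonded to C6, and C6 carries a methyl group and the oxygen O9. In each reactant the silyl group sits on O9 through Si8, and O4 is a bare ketone oxygen. In the methoxy member and the 3-pyridyl member alike, the O4-Si8 bond forms and the O9-Si8 bond breaks. The carbons stay joined in the same chain, and the bonds along the chain change as drawn: C2-C7 rises to a double bond, C6-O9 rises to a double bond, O4-C2 drops to a single bond and C7-C6 drops to a single bond.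

The one group that is changed stands on C7. In the methoxy member it is a methoxy group, joined to C7 through its oxygen. In the 3-pyridyl member it is a pyridine ring, joined to C7 through a ring carbon. C7 lies between C2 and C6, two bonds from O4 and two bonds from O9, and its own bonds to C2 and C6 are among those that change.

Each product is again a silyl enol ether: C2 carries the ethyl group and the silylated O4 and is double-bonded to C7, and C6 is a methyl ketone carbon with O9 as its carbonyl oxygen.

The level and the medium stay the same throughout: B3LYP-D3(BJ)/def2-SVP, in the gas phase; at 1.0 kcal/mol or less a gap counts as too close to call; both kinds of energy rest on the geometries computed at B3LYP-D3(BJ)/def2-SVP, and the harmonic frequencies are computed there too; either member's barrier starts from the reactant at its lowest located minimum; 298.15 K and 1 atm, ideal gas, are the conditions of the free energies.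

The methoxy member's barrier stands at 6.0 kcal/mol and the 3-pyridyl member's at 4.8 kcal/mol in electronic energy: the 3-pyridyl member has the lower barrier, by 1.2 kcal/mol.

In free energy the calculation gives 6.7 kcal/mol for the methoxy member and 5.3 kcal/mol for the 3-pyridyl member: the two lie 1.4 kcal/mol apart, and the 3-pyridyl member has the lower barrier.

The methoxy member's barrier moves by +0.7 kcal/mol from electronic energy to free energy, the 3-pyridyl member's by +0.5 kcal/mol; the gap, the 3-pyridyl member's barrier less the methoxy member's, goes from -1.2 kcal/mol to -1.4 kcal/mol: a move of 0.2 kcal/mol.

With 42 pairs of 51 reactions of this class counted, the median size of a barrier's move is 1.2 kcal/mol, that of a gap's move 0.4 kcal/mol; 0.6 kcal/mol or less is the move of eight gaps in ten; where the gap is called in electronic energy, in 16 pairs, the order holds in free energy in 13, turns in none and is too close to call in 3; this pair is one of those counted.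

Should a further pair of this class come up, carry the gap over from electronic energy to free energy unchanged and allow 0.6 kcal/mol, which covers eight cases of ten; the barriers themselves move at least twice as far: 1.2 kcal/mol in the median against 0.4 kcal/mol; the 0.6 kcal/mol comes from the spread of the gaps' moves and says nothing of the error of the harmonic treatment.

For this pair the gap's move is 0.2 kcal/mol: within the 0.6 kcal/mol that covers eight cases of ten; and the order stands: the lower barrier is the 3-pyridyl member's in electronic energy and in free energy.

How often such an estimate holds was counted on some computed cases of the class; for further cases it may hold less often.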